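`Cl[C:9]1=[CH:3][CH:5]=[CH:7]C1.N#C[C:1]#[CH:6]>>N#C[C:1]1=[CH:6][C@@H:7]2C[C@@:9]1(Cl)[CH:3]=[CH:5]2`

`C[C:9]1=[CH:3][CH:5]=[CH:7]C1.N#C[C:1]#[CH:6]>>C[C@:9]12C[C@H:7]([CH:5]=[CH:3]1)[CH:6]=[C:1]2C#N`

Taken from left to right as drawn, each of the two reactions is a Diels-Alder reaction with an alkyne as the dienophile.

The single change between the two structures is the group on C9: a chlorine atom in the chloro member, a methyl group in the methyl member. On the left-hand side of each reaction stand two molecules. One is a five-membered carbon ring made up of C9, C3, C5, C7 and a methylene carbon that links C7 to C9. The other is an alkyne with C1 and C6 joined by a triple bond, the cyano group on C1 and a hydrogen on C6. On the right-hand side stands one bicyclic molecule, in which the methylene carbon bridges C7 and C9 and the atoms C9, C3, C5, C7, C6 and C1 make up a six-membered ring. For both members alike, two new bonds appear on the right-hand side, C9-C1 and C7-C6. C1-C6 drops to a double bond, C9-C3 and C5-C7 each drop to a single bond, and C3-C5 rises to a double bond; no bond is lost outright. The changed group stands directly on C9, an atom whose bonds change, on both sides: on the left-hand side C9 carries it beside C3 and the methylene carbon, and on the right-hand side beside C1, C3 and the methylene carbon.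

Right-hand side less left-hand side, taken between the separate, relaxed molecules of the two sides: that is either member's reaction energy; the level B3LYP-D3(BJ)/def2-SVP and the gas phase are common to the four reaction energies; reactants and products keep the structures optimised at B3LYP-D3(BJ)/def2-SVP, where their harmonic frequencies are computed as well; a difference of 1.0 kcal/mol or less is too close to call; above that, the lower reaction energy is the more negative or less positive one; free energy is meant at 298.15 K, with each molecule as an ideal gas at 1 atm; two molecules end as one in both reactions: translation and rotation are given up for vibration, a loss of entropy that the free energy counts and the electronic energy does not.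

The chloro member has a reaction energy of -37.1 kcal/mol in electronic energy, the methyl member one of -38.2 kcal/mol; the two differ by 1.1 kcal/mol, with the methyl member the lower.

The reaction energies in free energy are -20.6 kcal/mol (the chloro member) and -21.3 kcal/mol (the methyl member); with a difference of 0.7 kcal/mol no lower member is named.

The methyl member's reaction energy less the chloro member's equals the energy of an exchange on paper, in which the methyl member's reaction runs forwards and the chloro member's backwards.

The chloro member's reaction energy shifts by +16.5 kcal/mol between electronic energy and free energy; the methyl member's shifts by +16.9 kcal/mol; the difference was -1.1 kcal/mol and becomes -0.7 kcal/mol: a change of 0.4 kcal/mol.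

From 157 reactions of this class 112 pairs were formed and counted: a reaction energy shifts by 16.8 kcal/mol in the median, a difference by 0.4 kcal/mol (sizes only); eight in ten differences change by 0.7 kcal/mol at most; 92 pairs can be ranked in electronic energy, and in free energy the ranking is unchanged in 90, reversed in none and lost, as too close, in 2; the pairs counted for the class include this pair.

On a further pair from this class, the difference in electronic energy serves as the estimate in free energy, to within 0.7 kcal/mol eight times out of ten; in 90 of the 92 ranked pairs the lower member stays the same; a difference changes by 0.4 kcal/mol in the median, a reaction energy on its own shifts by 16.8 kcal/mol: at least twice as much; what is measured is the change of the kind of energy, not the error of the harmonic treatment.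

In this pair the difference changes by 0.4 kcal/mol, within the rule's 0.7 kcal/mol; the ranking that can be given in electronic energy, with the methyl member lower, is too close to call in free energy.

How often such an estimate holds was counted on some computed cases of the class; for further cases it may hold less often.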